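`C[C@@:7]1([CH:4]=O)[CH:6]=[CH:1][CH:5]=[C:2]1c1ccncc1`

Notes to self, starting from what hangs where. The ring in the reactant has five carbons. C7 is its saturated carbon and carries a methyl group and the formyl carbon C4. Next to it sits C2, a ring carbon with a double bond to C5, and C2 carries the pyridyl group. The step as drawn: `C[C@@:7]1([CH:4]=O)[CH:6]=[CH:1][CH:5]=[C:2]1c1ccncc1>>C[C:7]1=[CH:6][CH:1]=[CH:5][C@:2]1(c1ccncc1)[CH:4]=O`. C4-C2 forms and C4-C7 breaks. C7-C6 and C5-C1 rise to double bonds, while C1-C6 and C2-C5 drop to single bonds. As drawn, from left to right, this step is a [1,5]-sigmatropic shift of an acyl group around a cyclopentadiene ring.

The forecaster reasoned that one single event should pass through one transition state, with no intermediate on the way. The breaking of C4-C7 and the making of C4-C2 should run in concert, with neither clearly ahead. The forecaster judged the step uphill because the pyridyl group should lose its conjugation with the ring diene at C2. That should push the transition state toward the product, but the symmetry of the bridged geometry should keep it near the midpoint. The forecaster concluded that it would be central. The forecaster reasoned that the formyl group should migrate easily because its carbonyl pi system could overlap with the ring pi orbitals. The forecaster judged the barrier from that ease and the uphill character.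

Now the path. Unless something else is named, an energy here is an electronic energy at B3LYP-D3(BJ)/def2-SVP in the gas phase, and a barrier is counted from the minimum at the reactant end of the path. Bond orders are Wiberg bond orders in the IAO basis. The bonds to watch sit on C4: C4-C2 and C4-C7. At 51% of the stretch of the path in which the bonds change the electronic energy at B3LYP-D3(BJ)/def2-SVP in the gas phase is 16.7 kcal/mol above the minimum at the reactant end of the path, with C4-C2 at 1.91 Å (bond order 0.41), C4-C7 at 1.92 Å (0.41).

Where does the transition state lie? The transition state comes at 52% of the stretch of the path in which the bonds change. The blind forecast that the transition state would be central holds: the two forming and breaking bonds have made 53% of their change in bond order at the transition state, on average: by that measure (under 40% early, over 60% late) it is central; where it lies on the way, in per cent of the stretch, is another measure.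

For these two bonds on C4, C4-C2 reaches half of its change at 53% of the stretch of the path in which the bonds change, and C4-C7 reaches half of its change at 48% of that stretch. And the sequence of C4-C7 and C4-C2 along the path? The blind forecast that the two bonds would change together along the path is left without a verdict here.

How high is the climb? The calculation gives a barrier of 16.8 kcal/mol in electronic energy above the minimum at the reactant end of the path at ωB97M-V/def2-TZVP//B3LYP-D3(BJ)/def2-SVP in the gas phase. Next to it stands a barrier of 16.8 kcal/mol in electronic energy above the minimum at the reactant end of the path at B3LYP-D3(BJ)/def2-SVP in the gas phase. The blind forecast of 25.0 kcal/mol for the barrier in electronic energy above the minimum at the reactant end of the path at B3LYP-D3(BJ)/def2-SVP in the gas phase came out 8.2 kcal/mol too high.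

On to C4-C2 and C4-C7 once more. At 97% of the stretch of the path in which the bonds change the electronic energy at B3LYP-D3(BJ)/def2-SVP in the gas phase is 7.0 kcal/mol above the minimum at the reactant end of the path, with C4-C2 at 1.59 Å (bond order 0.84), C4-C7 at 2.25 Å (0.09). The point at 97% of that stretch is not the path's end: its energy stands 2.2 kcal/mol above the minimum at the product end of the path. The step carries a 4.8 kcal/mol reaction energy in electronic energy between the minima at the two ends of the path at B3LYP-D3(BJ)/def2-SVP in the gas phase. The blind forecast that the path would run in one stage holds: the path has a single stage.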